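Ethene and a carboximidic acid that carries an amide group combine in the step `[CH2:3]=[CH2:5].[H]/N=[C:1](\C(N)=O)[OH:2]>>[H]/N=[C:1](\C(N)=O)[CH2:3][CH2:5][OH:2]`. How high is the barrier, and which of C3-C1 and C1-O2 is further along at the transition state? The answer is wanted in the following convention. The RGD1 data set reports no path followed from this saddle point at a DFT level; it assigned the saddle point to this reaction with a trained classifier. The saddle point and the energies are the set's: electronic energies at B3LYP-D3/TZVP in the gas phase, each side as the set optimised it, each molecule on its own. Ours, at B3LYP-D3(BJ)/def2-SVP on the set's geometries, are the bond orders (Wiberg, IAO basis) and the IAO charges.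

The solution begins with the drawn structures. In the reactant, C1 bears the imine nitrogen, the amide carbon and the hydroxyl oxygen O2; the partner is the two-carbon alkene C3 and C5. In the product, C1 is bonded to C3, C5 is bonded to O2, and the hydroxyl group sits on the two-carbon chain. Two bonds form, C3-C1 and C5-O2, and one bond breaks, C1-O2. The alkene bond C5-C3 drops to a single bond. The hydrogen on O2 stays on O2 in both pictures, so the hydroxyl group is handed from C1 to C5 as a unit. The reacting atoms C1, O2, C5 and C3 form a ring of four atoms at the transition state.

What does that ring look like at the saddle point? The optimised structure has C3-C1 at 1.85 Å and C5-O2 at 1.86 Å and C1-O2 at 1.54 Å at the transition state. How much of the alkene double bond remains there? The bond-order analysis shows C5-C3 with a bond order of 1.25.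

How far has each of the two bonds at C1 changed? On the new carbon-carbon bond, C3-C1 has made 56% of its change in bond order, and on the carbon-oxygen bond that is given up, C1-O2 has made 34% of its change in bond order. Set side by side, C3-C1 is further along than C1-O2 at the transition state. Where does the saddle point stand between the two sides? On average the three forming and breaking bonds stand at 45% of their change in bond order at the transition state, and this is a central transition state.

How high is the climb? The calculation gives a barrier above the separate reactants that comes to 68.1 kcal/mol. What does the step yield in energy? The computed balance is a -8.7 kcal/mol reaction energy. For the back reaction the same saddle point means a 76.8 kcal/mol reverse barrier above the product.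

In short: a barrier of 68.1 kcal/mol above the separate reactants at B3LYP-D3/TZVP; C3-C1 further along than C1-O2 at the transition state.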